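Take the structures as drawn and start with the groups on the reacting atoms: `COC[C@H:6](C)[OH:5].C/[CH:1]=[N:8]/C>>COC[C:6](C)=[O:5].C[CH2:1][NH:8]C`. As drawn, from left to right, this step is an uncatalysed transfer of two hydrogens from an alcohol to an imine. What stands on the left side? The alcohol is `COC[C@H:6](C)[OH:5]`: its carbon C6 bears a methyl group, a methoxymethyl group, the hydroxyl oxygen O5 and the hydrogen H6, and H5 is bonded to O5. The imine is `C/[CH:1]=[N:8]/C`: you find a methyl group and one hydrogen on C1, a methyl group on N8, and a double bond between C1 and N8. And the right side? The ketone `COC[C:6](C)=[O:5]` has C6 bonded to its methyl group and its methoxymethyl group, with O5 doubly bonded to it. The amine `C[CH2:1][NH:8]C` has an ethyl group on N8, whose methylene carbon is C1, next to a methyl group and H5. Which bonds are gone? H6-C6 breaks, and O5-H5 breaks. Which are new? H6-C1 forms, and H5-N8 forms. C6-O5 rises to a double bond, and C1-N8 drops to a single bond.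

By reaction energy is meant the difference between the separate, relaxed molecules of the two sides; the geometries come from B3LYP-D3(BJ)/def2-SVP and stay the same at both levels; all energies are electronic energies in the gas phase. From B3LYP-D3(BJ)/def2-SVP to B3LYP-D3(BJ)/def2-TZVP this step's reaction energy goes from -4.9 kcal/mol to -3.9 kcal/mol: the reaction energy shifts by +1.0 kcal/mol. Within the class, over 168 counted steps, the shift has its median at +2.1 kcal/mol; +1.2 kcal/mol to +3.2 kcal/mol holds eight of ten; this step is among those counted and lies under that span. On a further step of the class, the reaction energy at B3LYP-D3(BJ)/def2-TZVP is estimated as the one at B3LYP-D3(BJ)/def2-SVP plus 2.1 kcal/mol, usually to within 1.1 kcal/mol, that span's farthest reach from its median; the margin is on the shift between the two levels alone, not on how accurate either level is. For this step the rule yields -4.9 kcal/mol plus 2.1 kcal/mol, that is -2.8 kcal/mol, where B3LYP-D3(BJ)/def2-TZVP gives -3.9 kcal/mol, a gap of 1.1 kcal/mol, inside the margin; a step beyond the span's end nearer the median can still lie inside the margin, which is the span's longer side.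

How often such an estimate holds was counted on some computed cases of the class; for further cases it may hold less often.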